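The bonds to be made in `[Cl:5][C:9][Cl:1].[CH:2]#[CH:8]>>[Cl:5][C@@:9]1([Cl:1])[CH:2]=[CH:8]1` are C9-C2 and C9-C8, and the bond that changes its drawn order is C2-C8. The step drawn here, read from left to right, is an addition of a singlet carbene to an alkyne (a cyclopropene forms). The left-hand side holds two molecules. One is dichlorocarbene, `[Cl:5][C:9][Cl:1]`: a single carbon, C9, joined through single bonds to two chlorine atoms, Cl5 and Cl1, and bearing no hydrogen. As drawn, C9 has these two bonds and no others, and no atom of the molecule carries a formal charge. The other is acetylene, `[CH:2]#[CH:8]`: two carbons, C2 and C8, joined by a triple bond, each bearing one hydrogen and nothing else. Both ends of this molecule carry the same substituent, so C2 and C8 are the same as drawn. Both new bonds run from C9 to the two carbons of the triple bond, and C2-C8 drops to a double bond. Nothing breaks in the drawing: Cl5-C9 and C9-Cl1 are single bonds on both sides of the arrow, and each hydrogen stays on its carbon. The product, `[Cl:5][C@@:9]1([Cl:1])[CH:2]=[CH:8]1`, has a new three-membered ring of C9, C2 and C8. In it C9 bears four bonds, two in the ring and two to chlorine, and C2 and C8 each bear one hydrogen beside their ring bonds. Geometries from B3LYP-D3(BJ)/def2-SVP; on them electronic energies in the gas phase, barriers from the complex of the two partners. The two molecules first bind to a complex that lies 3.0 kcal/mol below them at B3LYP-D3(BJ)/def2-SVP; from the separated molecules the saddle point stands at 1.1 kcal/mol: the barriers here count from the complex, where the climb starts. Keep basis-set superposition in mind: with a double-zeta basis, partners that sit close use each other's basis functions, so the complex and the saddle point both come out a few kcal/mol too low relative to the separated molecules. +0.9 kcal/mol: by so much this step's barrier moves from B3LYP-D3(BJ)/def2-SVP, 4.1 kcal/mol, to B3LYP-D3(BJ)/def2-TZVP, 5.0 kcal/mol. Of its class 111 steps are computed alike: for them that move has a median of +0.6 kcal/mol, and eight of ten lie between 0.0 kcal/mol and +1.1 kcal/mol: this step lies inside that span. In eight of ten or more of these steps the class's median, added to the barrier at B3LYP-D3(BJ)/def2-SVP, gave the barrier at B3LYP-D3(BJ)/def2-TZVP to within 0.6 kcal/mol: on a next step of the class computed alike allow for that much. This step's own sum, 4.7 kcal/mol, misses its barrier at B3LYP-D3(BJ)/def2-TZVP by 0.3 kcal/mol: within the allowance; with nothing added the two barriers lie 0.9 kcal/mol apart; this step is one of the 111 steps counted.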